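A: Read the step first: `c1c(-n2cccn2)ccc(C[N:3]2[C@H](CO)[C@H]([C@@H](O)C2)O)c1.C[CH2:8][Br:4]>>C[CH2:8][N@@+:3]1(Cc2ccc(-n3cccn3)cc2)C[C@H](O)[C@H](O)[C@H]1CO.[Br-:4]`. N3 is a ring atom, flanked by a ring methylene and by a ring carbon that bears the hydroxymethyl group, and outside the ring it carries a benzyl group.

B: And the other partner?

A: C8 bears a methyl group and Br4. Across the arrow, N3-C8 forms and C8-Br4 breaks. In the products N3 bears a formal positive charge and Br4 is a bromide ion. The step is a substitution of halide by a tertiary amine.

B: How large is the barrier, then? And when someone quotes "the barrier", which kind of energy is meant, and counted from what?

A: Let us fix terms: barriers count from the separated molecules, as gas-phase electronic energy, unless said otherwise. Behind both geometries and energies stands a neural network potential, OrbMol v2. This step carries a barrier of 27.4 kcal/mol in electronic energy above the separated molecules. The barrier rests on one initial conformer.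

B: What do we get for the same saddle point when we go on to free energy?

A: The step then carries a barrier of 43.0 kcal/mol in free energy (Grimme's treatment of low modes, 298 K, 1 atm) above the separate molecules. Free energy in place of electronic energy lifts the barrier measured from the isolated molecules by 15.6 kcal/mol.

B: What does the treatment of low modes after Grimme do?

A: Each vibration's entropy is taken between that of an oscillator and that of a free rotor, and the softer the vibration, the closer to the rotor.

B: So far the count begins at the separated molecules. Where else can it begin?

A: At the pair that the two partners form. The saddle point stands at a barrier of 34.2 kcal/mol in electronic energy above the two partners' complex. From the complex of the two partners the electronic barrier is 6.8 kcal/mol higher than from the separated molecules. In free energy the saddle point stands at a barrier of 36.4 kcal/mol in free energy above the two partners' complex. The potential was trained to match ωB97M-V with def2-TZVPD.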